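I start at the reactant end of the path, before any bond has started to change. The whole step as drawn is `CC(=O)c1cccc([C:1]2=[CH:7][C:10](=[O:8])[C:9](=[O:6])[O:5]2)c1>>CC(=O)c1cccc([C:1]([CH:7]=[C:10]=[O:8])=[O:5])c1.[C-:9]#[O+:6]`. As drawn, from left to right, this step is a loss of carbon monoxide from a furan-2,3-dione to an alpha-oxoketene.

On the left stands one molecule, and its core is a five-membered ring with one oxygen and four carbons in it. Walk round that ring from the oxygen. O5 is bonded to C1 and to C9. C9 carries O6 as a carbonyl oxygen and is bonded to C10. C10 carries O8 as a second carbonyl oxygen and is bonded to C7. C7 bears one hydrogen and is double-bonded to C1, and that closes the ring. C9 and C10 are neighbouring carbonyl carbons, and they bear nothing apart from their oxygens and their ring bonds. C1 bears the one substituent on the ring, a phenyl ring. That phenyl ring has an acetyl group meta to the point where C1 is attached. The acetyl group is drawn the same on both sides of the arrow.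

Now the changes, read off the drawing. Two bonds break, O5-C9 and C9-C10. Both of them belong to C9, so this carbon leaves the ring with O6 as its one partner, and the small product is carbon monoxide, `[C-:9]#[O+:6]`. The C9-O6 link goes from the double bond of a ring carbonyl to the triple bond of that small molecule. No bond forms between atoms that were apart in the reactant. What remains is a shift of bonding along the atoms left behind. O5 now stays on C1 alone, and O5-C1 rises to a double bond. C7-C1 drops to a single bond. C10-C7 rises to a double bond. The ring is open, and C1, C7 and C10 remain as a chain of three carbons. The large product is `CC(=O)c1cccc([C:1](=[O:5])[CH:7]=[C:10]=[O:8])c1`. Its C1 is a ketone carbon that still bears the phenyl ring, C7 still bears its hydrogen, and C10 with O8 is the ketene end of the chain.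

At B3LYP-D3(BJ)/def2-SVP in the gas phase: electronic energies, counted from the minimum at the reactant end of the path; a bond's progress is the share made of its change in Wiberg bond order between the path's two ends. The barrier comes to 27.7 kcal/mol, the reaction energy to +18.2 kcal/mol. At the saddle point O5-C9 measures 2.07 Å (bond order 0.25) and C9-C10 measures 2.07 Å (bond order 0.37). 67%: so far, on the mean, the two breaking bonds have come at the saddle point; over 158 steps of the class, computed alike, the median is 69%, and the middle eight tenths run from 65% to 74%: this step lies inside that span. Halved at the median of their reaction energies, +18.8 kcal/mol, these steps show a median of 67% at the saddle points of the less uphill half and of 72% in the other half: in this class the bonds have come less far at the saddle points of the less uphill steps; this step is of the less uphill half. Three classes computed alike, in the order of their median reaction energies, each with that median and with the median of how far the bonds have come at its saddle points: a retro-Diels-Alder loss of dinitrogen from a 3,6-dihydropyridazine to a diene, 274 steps: -31.5 kcal/mol, 38%; a [2+2] cycloaddition of two ketenes to a cyclobutane-1,3-dione, 68 steps: -27.8 kcal/mol, 39%; this step's class, 158 steps: +18.8 kcal/mol, 69%. In 78 of every 100 steps of this step's class the bond that stands in O5-C9's place is further along at the saddle point than the one in C9-C10's, in 0 the other way round; in 22 the two are level or no call can be made; in this step O5-C9 is the further along. On a next step of this step's class allow for 5 points to either side of the class's median: eight of ten or more of its steps lie within that; less far the less uphill that next step is.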